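Two bonds have to be made and one has to be broken when `[CH2:6]=[NH:2]` meets `C[C:9](=O)[OH:4]`. N2-C9 forms and C6-O4 forms, while C9-O4 breaks. The drawn structures also show that C6-N2 drops to a single bond. In words, the hydroxyl oxygen O4 leaves the carbonyl carbon C9 of the acid and ends on the methylene carbon C6 of the imine, and the imine nitrogen N2 takes its place at C9. The product is `C[C:9](=O)[NH:2][CH2:6][OH:4]`, in which C9, N2, C6 and O4 stand in a chain. The labelled reaction is `[NH:2]=[CH2:6].C[C:9](=O)[OH:4]>>C[C:9](=O)[NH:2][CH2:6][OH:4]`.

All four changes belong to the same step, and at the saddle point the reacting atoms N2, C9, O4 and C6 form a ring of four atoms. The saddle point and the minima on both sides of it were optimised at B3LYP-D3(BJ)/def2-SVP; each of the remaining levels enters as a single point on those geometries.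

What this case can show is limited to one quantity. How high is the barrier of this exchange at the level of the geometries? What do the other three levels give for the same saddle point? By how much does each of them differ from the geometry's own level, and in which direction?

A convention is needed at this point: the level is B3LYP-D3(BJ)/def2-SVP in the gas phase and the energies are given in electronic energy, unless something else is named; a barrier is counted from the separated molecules.

For the barrier itself, on the geometries optimised at B3LYP-D3(BJ)/def2-SVP, the saddle point's and those of the minima on both sides, the barrier in electronic energy above the separated molecules in the gas phase comes to 45.9 kcal/mol at B3LYP-D3(BJ)/def2-SVP, 49.9 kcal/mol at B3LYP/def2-SVP, 51.1 kcal/mol at M06-2X/def2-TZVP and 49.2 kcal/mol at ωB97M-V/def2-TZVP.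

The differences against the geometry's own level are taken next, in the same order of levels. With the same basis set, in electronic energy in the gas phase, the change from B3LYP-D3(BJ)/def2-SVP to B3LYP/def2-SVP//B3LYP-D3(BJ)/def2-SVP raises the barrier, counted from the separated molecules, by 4.0 kcal/mol. For the second of the single points, in electronic energy in the gas phase, the change from B3LYP-D3(BJ)/def2-SVP to M06-2X/def2-TZVP//B3LYP-D3(BJ)/def2-SVP raises the barrier, counted from the separated molecules, by 5.2 kcal/mol. For the third, in electronic energy in the gas phase, the change from B3LYP-D3(BJ)/def2-SVP to ωB97M-V/def2-TZVP//B3LYP-D3(BJ)/def2-SVP raises the barrier, counted from the separated molecules, by 3.3 kcal/mol.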